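Here is the step, `CC(=O)O[c:6]1nc[cH:9][n:5][n:8]1.COB(OC)[C:2]#[CH:4]>>COB(OC)[c:2]1[cH:9]cn[c:6](OC(C)=O)[cH:4]1.[N:5]#[N:8]`, and you begin with its bonds: C6-C4 and C9-C2 have to form, while C6-N8 and N5-C9 have to break. As drawn, from left to right, this step is a Diels-Alder reaction of a triazine or pyridazine with an alkyne in which dinitrogen leaves in the same kinetic step. From the saddle point the path followed at this level leads down to the aromatic ring and dinitrogen and passes the bicyclic adduct's geometry without stopping at a minimum.

Now look at what sits on the reacting atoms. Partner A is `CC(=O)O[c:6]1nc[cH:9][n:5][n:8]1`, which bears N5, C6, N8 and C9, and partner B is `[CH:4]#[C:2]B(OC)OC`, which bears C2 and C4. In partner A you have a six-membered ring holding three nitrogens. C6 carries the oxygen of the acetate group, and C9 carries a hydrogen. N5 and N8 are neighbours in that ring, and they are the pair that leaves as dinitrogen. In partner B, C2 carries the boron with its two methoxy groups, and C4 carries a hydrogen. So the two ends of the alkyne meet two different ring carbons: C4 meets the carbon with the acetate oxygen, and C2 meets the carbon with the hydrogen.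

Three questions are open. Which pair of frontier orbitals stands closest? Which of the two new bonds has come further at the saddle point? And how do the ring bonds keep pace with the new ones?

Take the orbitals first. The gap from the HOMO of partner A to the LUMO of partner B at B3LYP-D3(BJ)/def2-SVP, 6.4 eV, is larger than the gap from the HOMO of partner B to the LUMO of partner A at B3LYP-D3(BJ)/def2-SVP, 5.3 eV.

Now for the saddle point itself. The two ring bonds begin with a C6-N8 distance of 1.33 Å at the reactant end of the path and an N5-C9 distance of 1.33 Å. The saddle point shows lengths of 2.06 Å for C6-C4 and 2.22 Å for C9-C2 and 1.39 Å for C6-N8 and 1.38 Å for N5-C9 at the transition state.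

Distances alone give you no percentage of progress, so you need a measure for that. Note that bond orders are Wiberg bond orders in the IAO basis and charges are IAO charges, at B3LYP-D3(BJ)/def2-SVP. How far has each new bond come? C6-C4 stands at 29% of its change in bond order at the transition state, and C9-C2 stands at 23% of its change in bond order. Between these two, the bond order of C6-C4 at the transition state, 0.40, is larger than that of C9-C2, 0.32. And the ring bonds? C6-N8 stands at 18% of its change in bond order at the transition state, and N5-C9 stands at 15% of its change in bond order. Over all four, the four forming and breaking bonds have made 21% of their change in bond order on average, and the saddle point is early.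

What about the sequence along the path? Along the path C6-C4 changes before C6-N8, and along the path C9-C2 changes before N5-C9. For the ring bonds, along the path C6-N8 and N5-C9 change together. The path runs in two stages through a single transition state, with no minimum between them.

Only now do you ask how high the climb is. Here the level is M06-2X/def2-TZVP//B3LYP-D3(BJ)/def2-SVP in the gas phase, energies are told in electronic energy and a barrier is measured from the separated molecules, save where something else is named. The calculation gives a barrier of 22.1 kcal/mol at M06-2X/def2-TZVP//B3LYP-D3(BJ)/def2-SVP in the gas phase, in electronic energy, above the separated molecules. What does a surrounding medium do to that climb? At B3LYP-D3(BJ)/def2-SVP, in electronic energy, the SMD (solvation model based on density) continuum model of acetonitrile in place of the gas phase raises the barrier, counted from the separated molecules, by 2.8 kcal/mol. Take a second medium as well: at B3LYP-D3(BJ)/def2-SVP, in electronic energy, the SMD (solvation model based on density) continuum model of toluene in place of the gas phase raises the barrier, counted from the separated molecules, by 1.9 kcal/mol.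

And where does the step end? It closes with a reaction energy of -94.9 kcal/mol at M06-2X/def2-TZVP//B3LYP-D3(BJ)/def2-SVP in the gas phase, in electronic energy, between the separate, relaxed molecules of the two sides.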